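How high is the barrier of the step `C/[N:6]=[CH:9]/[N-:1][N+:2]#[C:4]C1CCCC1>>C[n:6]1[cH:9][n:1][n:2][c:4]1C1CCCC1`, and how far does that number differ from one level of theory to another?

One bond has to be made, C4-N6, and none has to be broken. In the reactant, N6 carries the methyl group and is drawn double to C9. C9 joins N1, which bears the formal negative charge, and N1 joins N2, which bears the formal positive charge. N2 is drawn triple to C4, the carbon that carries the cyclopentyl ring. Closing C4-N6 makes a ring of five atoms: N6, C9, N1, N2 and C4. In the same step C9-N6 drops to a single bond, N2-C4 drops to a double bond and N1-C9 rises to a double bond, and the product as drawn carries no formal charges. The step drawn here, read from left to right, is a ring closure of an N-imidoyl nitrile imine to a 4H-1,2,4-triazole.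

The saddle point and the minima on both sides were optimised at B3LYP-D3(BJ)/def2-SVP in the gas phase, and each other level below is a single point on those structures. Two questions stand open: how high is the saddle point above the reactant, and what does each of the other levels give for it?

Unless something else is named, an energy here is an electronic energy at B3LYP-D3(BJ)/def2-SVP in the gas phase and a barrier is counted from the reactant at its lowest located minimum. The geometry's own level yields a barrier of 6.2 kcal/mol above the reactant at its lowest located minimum, in electronic energy at B3LYP-D3(BJ)/def2-SVP in the gas phase. For the whole step, the calculation arrives at a -52.2 kcal/mol reaction energy between the reactant and the product, each at its lowest located minimum, in electronic energy at B3LYP-D3(BJ)/def2-SVP in the gas phase.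

Another basis set comes next, with the functional kept. Its single point gives a barrier of 5.2 kcal/mol above the reactant at its lowest located minimum, in electronic energy at B3LYP-D3(BJ)/6-31G(d)//B3LYP-D3(BJ)/def2-SVP in the gas phase. The step as a whole comes out with a -53.3 kcal/mol reaction energy between the reactant and the product, each at its lowest located minimum, in electronic energy at B3LYP-D3(BJ)/6-31G(d)//B3LYP-D3(BJ)/def2-SVP in the gas phase.

Then comes M06-2X/6-311+G(d,p), with another functional and another basis set. Here the saddle point stands at a barrier of 5.4 kcal/mol above the reactant at its lowest located minimum, in electronic energy at M06-2X/6-311+G(d,p)//B3LYP-D3(BJ)/def2-SVP in the gas phase. The product side has a -57.8 kcal/mol reaction energy between the reactant and the product, each at its lowest located minimum, in electronic energy at M06-2X/6-311+G(d,p)//B3LYP-D3(BJ)/def2-SVP in the gas phase. With B3LYP-D3(BJ)/def2-SVP as the reference, M06-2X/6-311+G(d,p)//B3LYP-D3(BJ)/def2-SVP moves the barrier, counted from the reactant at its lowest located minimum, by no more than 0.8 kcal/mol, in electronic energy in the gas phase: the two values count as about the same.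

The remaining level, PBE0-D3(BJ)/def2-SVP, keeps the basis set of the geometry's own level and changes the functional. Its single point gives a barrier of 6.2 kcal/mol above the reactant at its lowest located minimum, in electronic energy at PBE0-D3(BJ)/def2-SVP//B3LYP-D3(BJ)/def2-SVP in the gas phase. For the whole step there is a -58.0 kcal/mol reaction energy between the reactant and the product, each at its lowest located minimum, in electronic energy at PBE0-D3(BJ)/def2-SVP//B3LYP-D3(BJ)/def2-SVP in the gas phase. From B3LYP-D3(BJ)/def2-SVP to PBE0-D3(BJ)/def2-SVP//B3LYP-D3(BJ)/def2-SVP the barrier, counted from the reactant at its lowest located minimum, moves by 0.0 kcal/mol: the two values count as about the same; both barriers are in electronic energy in the gas phase.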